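`N#CC[N:1]=[N+:2]=[N-:9].CN(C)C(=O)[C:6]#[CH:7]`

Student: How do I follow this azide and this alkyne along their path to the triazole, bond by bond?

Begin with the bonds themselves. N1-C7 forms and N9-C6 forms; these are the two new bonds, and nothing is marked as breaking. The whole change is `N#CC[N:1]=[N+:2]=[N-:9].CN(C)C(=O)[C:6]#[CH:7]>>CN(C)C(=O)[c:6]1[n:9][n:2][n:1](CC#N)[cH:7]1`. The azide is `N#CC[N:1]=[N+:2]=[N-:9]`. Its N1 carries the cyanomethyl group, N2 is the middle nitrogen with the formal positive charge, and N9 is the terminal nitrogen with the formal negative charge. The alkyne is `CN(C)C(=O)[C:6]#[CH:7]`. Its C6 carries the dimethylamide group, and C7 is the terminal carbon with its hydrogen. N1 joins C7 and N9 joins C6, so a ring closes. As drawn, the product `CN(C)C(=O)c1cn(CC#N)nn1` holds a five-membered ring of three nitrogens and two carbons, with the cyanomethyl group still on nitrogen and the dimethylamide group on a ring carbon.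

That leaves several things open. Where on the path does the transition state lie? How far have the two new bonds come there? How high is the barrier? And does the change happen in one sweep or in separate parts?

Two conventions are needed for the walk. On the energies: energies are given in electronic energy at B3LYP-D3(BJ)/def2-SVP in the gas phase, unless something else is named, and a barrier is counted from the complex of the two partners. On the bonding: by bond order is meant the Wiberg bond order in the IAO basis, by charge the IAO charge.

Now walk from the reactant end. The thing to watch is the pair of gaps between the ends of the azide and the two alkyne carbons. In the calculation, at 25% of the stretch of the path in which the bonds change the electronic energy at B3LYP-D3(BJ)/def2-SVP in the gas phase is 17.2 kcal/mol above the complex of the two partners, with N1-C7 at 2.17 Å (bond order 0.26), N9-C6 at 2.30 Å (0.22).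

Where is the top of the climb? The computed path shows that the transition state lies at 28% of the stretch of the path in which the bonds change. As for its character, judged by how far the bond changes have come, the transition state is early. Which of the two new bonds has come further at that place? According to the bond orders, at the transition state, N1-C7 and N9-C6 are about equally far along.

How high is the top? The path's own level yields a barrier in electronic energy above the complex of the two partners at B3LYP-D3(BJ)/def2-SVP in the gas phase that comes to 17.3 kcal/mol. On the same geometries, the second level yields a barrier in electronic energy above the complex of the two partners at ωB97M-V/def2-TZVP//B3LYP-D3(BJ)/def2-SVP in the gas phase that comes to 20.9 kcal/mol.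

What of the shape of the change as a whole? Along the path the bonds change in one stage. The midpoints of the two bonds can be located as well: N1-C7 is half changed at 51% of the stretch of the path in which the bonds change, and N9-C6 is half changed at 56% of that stretch.

Finally, go on to the product end and look at the same two contacts again, now as ring bonds, and at where the energy stands. There, at 96% of the stretch of the path in which the bonds change the electronic energy at B3LYP-D3(BJ)/def2-SVP in the gas phase is 53.2 kcal/mol below the complex of the two partners, with N1-C7 at 1.41 Å (bond order 1.19), N9-C6 at 1.42 Å (1.23).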